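`[CH:1]#[N+:8][S-:6].CN(C)C(=O)[CH:4]=[C:9](C)C>>CN(C)C(=O)[C@@H:4]1[S:6][N:8]=[CH:1][C:9]1(C)C`

`[CH:1]#[N+:8][S-:6].C[C:9](C)=[CH:4]c1ncco1>>C[C:9]1(C)[CH:1]=[N:8][S:6][C@@H:4]1c1ncco1`

Read from left to right, both reactions drawn here are of one class: each is a 1,3-dipolar cycloaddition of a nitrile sulfide to an alkene.

Both reactions share one partner, the nitrile sulfide: C1, which carries one hydrogen, is triple-bonded to N8, and N8, with a formal positive charge, is single-bonded to S6, with a formal negative charge. Both alkenes have a double bond between C9 and C4, where C9 carries two methyl groups and C4 carries one hydrogen and the varied group. In each reaction two bonds form, C1-C9 and S6-C4, and no bond is drawn as breaking. C9-C4 drops to a single bond, while C1-N8, triple in the nitrile sulfide, is drawn double in the product. The one group that is changed sits directly on C4, an atom that gains a bond. In the dimethylcarbamoyl member it is attached through its carbonyl carbon, which also bears the oxygen and the dimethylamino nitrogen. In the oxazol-2-yl member it is attached through the ring carbon between the nitrogen and oxygen of the oxazole. Each product is a five-membered ring of one sulfur, one nitrogen and three carbons. Within that ring, C1 is joined to N8 and C9, and S6 to N8 and C4.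

At 1.0 kcal/mol or less a gap counts as too close to call; the energies at both levels rest on the geometries optimised at B3LYP-D3(BJ)/def2-SVP; either member's barrier starts from the separated molecules; the numbers compared are electronic energies in the gas phase.

For the dimethylcarbamoyl member the barrier at B3LYP-D3(BJ)/def2-SVP is 4.6 kcal/mol, for the oxazol-2-yl member it is 5.7 kcal/mol: the two lie 1.1 kcal/mol apart, and the dimethylcarbamoyl member has the lower barrier.

At B3LYP-D3(BJ)/def2-TZVP, the dimethylcarbamoyl member has a barrier of 7.4 kcal/mol and the oxazol-2-yl member one of 8.0 kcal/mol: 0.6 kcal/mol apart, and so too close to call.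

With the change of level the dimethylcarbamoyl member's barrier moves by +2.8 kcal/mol and the oxazol-2-yl member's by +2.3 kcal/mol: the gap (the oxazol-2-yl member's barrier less the dimethylcarbamoyl member's) goes from +1.1 kcal/mol to +0.6 kcal/mol and so moves by 0.5 kcal/mol.

Over 522 counted pairs, made of 364 reactions of this class, barriers move by 2.7 kcal/mol in the median, gaps by 0.4 kcal/mol, each taken without its sign; in eight of ten pairs the gap moves by 0.8 kcal/mol at most; counted over the 284 pairs whose gap is called at B3LYP-D3(BJ)/def2-SVP: the same order at B3LYP-D3(BJ)/def2-TZVP in 254, the other order in none, too close to call in 30; this pair is one of those counted.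

If a further pair of this class is in question, the gap at B3LYP-D3(BJ)/def2-SVP stands for the gap at B3LYP-D3(BJ)/def2-TZVP, give or take 0.8 kcal/mol in eight cases of ten; a barrier by itself moves by 2.7 kcal/mol in the median, at least twice as far as a gap (0.4 kcal/mol); these numbers are on the change of level alone, not on how true either level is.

Here the gap moves by 0.5 kcal/mol, which is within the allowance of 0.8 kcal/mol; the dimethylcarbamoyl member has the lower barrier at B3LYP-D3(BJ)/def2-SVP; at B3LYP-D3(BJ)/def2-TZVP the two are too close to call.

How often such an estimate holds was counted on some computed cases of the class; for further cases it may hold less often.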